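The forecaster thought at once of a cycloaddition in which a five-membered ring with one oxygen atom offers four carbon atoms and an alkene offers two. Read off the drawn structures, partner A is `Cl[c:9]1[cH:8][cH:5][cH:3]o1`, which bears C3, C5, C8 and C9, and partner B is `C/[CH:1]=[CH:2]\C#N`, which bears C1 and C2. In partner A, C9 carries the chlorine atom and C3 carries a hydrogen atom, and both are joined to the ring oxygen. In partner B, C1 carries the methyl group and C2 carries the cyano group. Two bonds form, C9-C1 and C3-C2, and the product is a bicycle in which the oxygen atom bridges C9 and C3. In the drawing C8-C5 rises to a double bond. The other three bonds go the opposite way: C9-C8 drops to a single bond, C5-C3 drops to a single bond, and C1-C2 drops to a single bond.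

The forecaster reasoned that the cyano group pulls electron density out of the alkene, but mistook C2 for its more electrophilic carbon, which is in fact C1, the carbon β to the cyano group. It reasoned from this mistaken premise that the contact of C2 with the unsubstituted end C3 should be the tighter of the two at the saddle point. The forecaster argued that C9-C1 joins two substituted carbon atoms, so that its distance should still be the longer one. A clearly uneven pair of distances was expected. For the barrier, the forecaster judged that the ring of partner A would be a reluctant four-carbon component. It thought that an alkene with a single cyano group would be a middling partner, that the methyl group would add cost, and that the chlorine atom would give no help. The forecaster assumed a further cost for bringing two molecules into one, so that the free-energy barrier should come out high. The forecaster judged that the distances it pictured would lie between the long and the product-like extremes. It expected at best a slight gain in free energy for the reaction, so the saddle point was guessed to be central.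

In the calculation, the path runs in one stage, and the reacting atoms form a ring of six atoms in an endo arrangement. The optimised saddle point has C9-C1 at 2.02 Å at the transition state. For this bond, the forecast of 2.45 Å for C9-C1 was 0.43 Å too long. The second new contact appears as C3-C2 at 2.24 Å. The forecast of 2.15 Å for C3-C2 was 0.09 Å too short, which counts as a hit. The guess that C3-C2 would be the tighter of the two contacts, however, did not hold. At the far end of the path stand C9-C1 at 1.57 Å at the product end of the path and C3-C2 at 1.58 Å.

How far has the bonding come at the saddle point? As a convention, bond orders are Wiberg bond orders in the IAO basis and charges are IAO charges, at B3LYP-D3(BJ)/def2-SVP. On that measure C9-C1 stands at 51% of its change in bond order at the transition state, and C3-C2 stands at 39% of its change in bond order. Over the pair, on average the two forming bonds stand at 45% of their change in bond order, and the six changing bonds yield a synchronicity of 0.86 at the transition state. On the place of the saddle point along the path, the blind forecast that the transition state would be central holds: the saddle point is central. Charge moves between the molecules as well: partner A has given up 0.13 e of charge at the transition state.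

What remains is the height of the climb. For all that follows, energies are given in free energy (harmonic, 1 M) at ωB97X-D/def2-TZVP//B3LYP-D3(BJ)/def2-SVP in the gas phase, unless something else is named, and a barrier is counted from the separated molecules. The balance between the two sides is a reaction energy in free energy (harmonic, 1 M) between the separate, relaxed molecules of the two sides at ωB97X-D/def2-TZVP//B3LYP-D3(BJ)/def2-SVP in the gas phase that comes to 4.0 kcal/mol. A continuum of acetonitrile was also tried: going from the gas phase to the SMD (solvation model based on density) continuum model of acetonitrile at B3LYP-D3(BJ)/def2-SVP, in electronic energy, moves the barrier, counted from the separated molecules, by 0.0 kcal/mol, which counts as about the same. On the level of the geometry itself the result is a barrier of 29.3 kcal/mol in free energy (harmonic, 1 M) above the separated molecules at B3LYP-D3(BJ)/def2-SVP in the gas phase. The reference treatment arrives at a barrier of 35.6 kcal/mol in free energy (harmonic, 1 M) above the separated molecules at ωB97X-D/def2-TZVP//B3LYP-D3(BJ)/def2-SVP in the gas phase. Against this value, the blind forecast of 31.0 kcal/mol for the barrier in free energy (harmonic, 1 M) above the separated molecules at ωB97X-D/def2-TZVP//B3LYP-D3(BJ)/def2-SVP in the gas phase was 4.6 kcal/mol too low.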